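`[H]/N=C1/C[CH2:7][O:8]1`

The reacting carbon C7 is a ring methylene group: it carries the hydrogens H7a and H7b and is bonded to the ring oxygen O8 and to a second methylene group. On its other side, O8 is bonded to the carbon of an imine group, whose nitrogen bears one hydrogen. The reaction as drawn is `[H]/N=C1/C[CH2:7][O:8]1>>[H][H].[H]/N=C1/C[C-:7]=[O+:8]1`. In this step, as in every member of its class, a hydrogen-hydrogen bond forms, two carbon-hydrogen bonds break and a carbon-oxygen single bond becomes a double bond; the members are steps that start from one molecule, all from two public data sets and recomputed here. The class takes in which changing bonds share an atom and leaves out all else in a structure; in size the members go up to 8 non-hydrogen atoms.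

The reactant is one neutral molecule, a four-membered ring of three carbon atoms and one oxygen atom, with the imine nitrogen outside the ring. The step has two products. The two hydrogens that are lost stand on the same carbon: C7-H7a breaks and C7-H7b breaks. H7a-H7b forms between two atoms that share C7 as their common neighbour in the reactant, and this new bond makes up molecular hydrogen, one of the two products. At the saddle point, H7a, H7b and C7 form a three-membered ring, and O8 lies outside it. In the other product, C7 bears no hydrogen and C7-O8 rises to a double bond. C7 now carries a formal negative charge and O8 a formal positive charge.

Both barriers count from the minimum at the reactant end of the path, at B3LYP-D3(BJ)/def2-SVP in the gas phase, with geometries and harmonic frequencies of that level; in this class one molecule passes through the saddle point. To the electronic barrier is added the change in zero-point energy, the energy that a molecule's vibrations keep even at absolute zero. This step has an electronic barrier of 95.2 kcal/mol; with zero-point energy it stands at 88.2 kcal/mol: a correction of -7.0 kcal/mol. Counted over 64 of the class's steps, the correction has a median of -6.6 kcal/mol; the middle four fifths reach from -7.0 kcal/mol to -6.3 kcal/mol; the step told here lies at the lower end of that range. With 6.6 kcal/mol taken off, the electronic barrier met the barrier with zero-point energy within 0.4 kcal/mol in at least four of five counted steps; the same serves for a further step of the class. Checked on this step itself: 88.6 kcal/mol from the rule, 88.2 kcal/mol from the calculation, a distance of 0.4 kcal/mol, inside the margin.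

How often such an estimate holds was counted on some computed cases of the class; for further cases it may hold less often.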